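Start with the groups on the reacting atoms, in the reaction as drawn: `FC(F)(F)c1ccc([N:9]=[N+:5]=[N-:2])cc1.CNC(=O)[CH:6]=[CH2:3]>>CNC(=O)[C@H:6]1[N:9](c2ccc(C(F)(F)F)cc2)[N:5]=[N:2][CH2:3]1`. As drawn, from left to right, this step is a 1,3-dipolar cycloaddition of an azide to an alkene.

What hangs on each end of the azide? N9 carries a benzene ring, and that ring bears a trifluoromethyl group para to N9. N5 is the central nitrogen, with the formal plus charge, and N2 is the terminal nitrogen, with the formal minus charge and no substituent. And the alkene? Its two carbons are of different kinds. C6 carries one hydrogen and the carbonyl carbon of an amide, whose nitrogen bears one hydrogen and a methyl group. C3 is a methylene end with two hydrogens. You can see, then, that N9 and C6 are the reacting atoms with substituents, while N2 and C3 carry nothing beyond what is drawn here: no group on N2, and hydrogen alone on C3.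

How do the ends pair up? The substituted nitrogen N9 meets the substituted carbon C6, and the terminal nitrogen N2 meets the methylene carbon C3. Which bonds change? Two bonds form, N9-C6 and N2-C3. The N9-N5 bond drops to a single bond, and the C6-C3 bond drops to a single bond. Between N5 and N2 you find a double bond drawn on both sides of the arrow. What is new in the product? A five-membered ring of N9, N5, N2, C3 and C6, with no formal charges, in which N9 bears the aryl ring and C6 bears the amide group and is drawn as a stereocentre.

Geometries from B3LYP-D3(BJ)/def2-SVP; on them electronic energies in the gas phase, barriers from the separated molecules. This step's barrier reads 10.2 kcal/mol at B3LYP-D3(BJ)/def2-SVP and 16.7 kcal/mol at ωB97M-V/def2-TZVP, a move by +6.5 kcal/mol. For that change the class's median is +6.3 kcal/mol over 443 steps computed alike; eight of ten lie between +5.4 kcal/mol and +7.2 kcal/mol; this step lies inside that span. What to allow for on a next step of this class computed alike: 0.9 kcal/mol around the barrier at B3LYP-D3(BJ)/def2-SVP with the class's median added, as in eight of ten or more of these steps. Tried on this step: 16.5 kcal/mol expected, 16.7 kcal/mol found at ωB97M-V/def2-TZVP: off by 0.2 kcal/mol, inside the allowance.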